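`CCOc1nc(-c2ccc(Cl)cc2)c([S:5][CH:6]2[CH2:2][CH2:1][CH2:7][CH2:4][CH2:3]2)c(-c2ccc(Cl)cc2)c1C#N`

The saturated ring C2-C1-C7-C4-C3-C6 is the part that moves, and it gives the short answer to your question about what happens here. Look at the whole molecule: `CCOc1nc(-c2ccc(Cl)cc2)c([S:5][CH:6]2[CH2:2][CH2:1][CH2:7][CH2:4][CH2:3]2)c(-c2ccc(Cl)cc2)c1C#N`

Now read the drawing outward from that ring. C6 is the ring carbon that carries a substituent, and its neighbours in the ring are C2 and C3. C1, C7 and C4 complete the loop, and these carbons, like C2 and C3, bear only hydrogens. S5 joins C6 to a pyridine ring. The pyridine carbon holding S5 sits between carbons that each carry a chlorophenyl group, with the chlorine opposite the point of attachment. Further round the pyridine ring are a nitrile and an ethoxy group, the ethoxy on the carbon beside the ring nitrogen.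

The drawing leaves several things open. Where does S5 point at the start? What shape does the ring reach, and how far does it travel? How puckered is it along the way? What does the step cost in energy?

Take the shapes first.

The step is a cyclohexane ring leaving its chair.

The chair is the one in which S5 on C6 is axial. The two minima are a chair and a twist-boat.

The step stops short of the other chair, which was not computed.

The ring's puckering amplitude reads 0.58 Å at the top of the barrier, against 0.54 Å in the chair and 0.79 Å in the twist-boat.

Now take the energies.

Barriers are gas-phase electronic energies above the starting form; a free energy is named as such.

Structures and energies are those of the neural network potential OrbMol v2, which imitates ωB97M-V/def2-TZVPD; only one starting conformer was followed.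

On its way out of the chair, the ring passes a saddle point 9.6 kcal/mol above the start in electronic energy. The same crossing carries a free energy barrier of 9.6 kcal/mol at 298 K, low modes after Grimme. Counted from the start, the final form is 3.1 kcal/mol higher in electronic energy. The free energy of the step comes to 2.8 kcal/mol. The twist-boat faces a barrier of 6.5 kcal/mol in electronic energy for the way back.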